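The bonds to deal with in `[H]/N=[C:4](/C)[CH2:8][NH:9][NH2:6]>>[H]/[N:6]=[NH+:9]/[CH2-:8].[H]/N=[CH:4]/C` are C4-H6, which has to form, and C8-C4 and N6-H6, which have to break. A carbon-hydrogen bond forms, a carbon-carbon bond breaks, a hydrogen-nitrogen bond breaks and a nitrogen-nitrogen single bond becomes a double bond: this step and the other members of its class, steps that start from one molecule, taken from a public data set and computed anew, share this pattern of bonds. Membership goes by the changing bonds and by which of them share an atom, not by what else the molecule bears; the largest member has 10 non-hydrogen atoms.

The reactant `[H]/N=[C:4](/C)[CH2:8][NH:9][NH2:6]` is one open chain. C4 is an imine carbon: it carries a methyl group, a double bond to a nitrogen with its own hydrogen, and a single bond to the methylene carbon C8. C8 is joined to N9, which bears one hydrogen, and N9 is joined to the end nitrogen N6, which bears two, H6 among them. Hydrogen H6 passes from N6 to C4, and the chain splits into two molecules. At the saddle point the reacting atoms C4, C8, N9, N6 and H6 form a ring of five atoms. One product, `[H]/N=[CH:4]/C`, is a small imine in which C4 now bears the former H6 where C8 stood. The other product, `[H]/[N:6]=[NH+:9]/[CH2-:8]`, is a chain of three heavy atoms. In it N9-N6 rises to a double bond. N6 bears one hydrogen, N9 bears one hydrogen and a formal positive charge, and C8 bears two hydrogens and a formal negative charge.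

Geometries from B3LYP-D3(BJ)/def2-SVP; on them electronic energies in the gas phase, barriers from the minimum at the reactant end of the path. This step's barrier is 62.1 kcal/mol at B3LYP-D3(BJ)/def2-SVP and 70.2 kcal/mol at ωB97M-V/def2-TZVP: it moves by +8.1 kcal/mol. In its class, 57 steps computed alike, the same change comes to +7.3 kcal/mol in the median and to between +5.9 kcal/mol and +8.8 kcal/mol in eight of ten: this step lies inside that span. The barrier at ωB97M-V/def2-TZVP of a next step computed alike is estimated by its barrier at B3LYP-D3(BJ)/def2-SVP with the class's median added, give or take 1.5 kcal/mol: it held in eight of ten or more of these steps. With nothing added this step's barrier at B3LYP-D3(BJ)/def2-SVP lies 8.1 kcal/mol from the one at ωB97M-V/def2-TZVP; the class's median brings it to 69.4 kcal/mol, which is 0.8 kcal/mol off: within the allowance. This step is one of the 57 steps counted.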